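How far apart do the barriers of this step lie in two kinds of calculation, and what do I allow for on a next step of its kind?

Start with the groups around the reacting atoms, as the drawing has them: `CC(C)O[C:7](=[O:2])[CH:5]=[C:1]=[O:8].CC(=O)OC[CH:6]=[O:3]>>CC(=O)OC[C@H:6]1[O:2][C:7](OC(C)C)=[CH:5][C:1](=[O:8])[O:3]1`.

As drawn, from left to right, this step is a [4+2] cycloaddition of an alpha-oxoketene with a carbonyl compound to a 1,3-dioxin-4-one.

Take the ketene. C1 is the ketene carbon, double-bonded to both O8 and C5. C5 bears one hydrogen and links C1 to C7. C7 is the carbonyl carbon of an isopropyl ester: O2 is its carbonyl oxygen, and its other substituent is the isopropoxy group. That gives a row of four atoms, O2, C7, C5 and C1, with C5 in the middle of the carbon part.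

Now take the aldehyde. C6 is its carbonyl carbon, double-bonded to O3. Besides O3, C6 bears one hydrogen and a methylene group. That methylene group carries an acetate ester through its oxygen, which puts the acetate one carbon away from the reacting carbon. The aldehyde contributes two atoms, C6 and O3.

Next, the bonds. O2-C6 forms, a new bond between the ester's carbonyl oxygen and the aldehyde carbon. C1-O3 forms as well, a new bond between the ketene carbon and the aldehyde oxygen. No bond breaks. O2-C7 drops to a single bond, C6-O3 drops to a single bond, and C5-C1 drops to a single bond. C7-C5 rises to a double bond.

What is new in the product is a six-membered ring of C6, O2, C7, C5, C1 and O3. C7 now bears the isopropoxy group on its double bond to C5, O8 stands outside the ring as a carbonyl oxygen on C1, and C6 is a stereocentre bearing hydrogen and the acetoxymethyl chain between O2 and O3.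

Electronic energies in the gas phase, barriers from the complex of the two partners; both levels on geometries from B3LYP-D3(BJ)/def2-SVP. From the separated molecules this step's barrier at M06-2X/def2-TZVP reads 6.7 kcal/mol; they first bind to a complex 5.5 kcal/mol below them, and from that complex the barriers here are counted. 12.2 kcal/mol at M06-2X/def2-TZVP, 11.0 kcal/mol at ωB97M-V/def2-TZVP: this step's barrier moves by -1.2 kcal/mol between the two. Eight of ten of the 248 steps of its class computed alike show a move between -1.5 kcal/mol and -0.7 kcal/mol, with a median of -1.1 kcal/mol: this step lies inside that span. In eight of ten or more of these steps the class's median, added to the barrier at M06-2X/def2-TZVP, gave the barrier at ωB97M-V/def2-TZVP to within 0.4 kcal/mol: on a next step of the class computed alike allow for that much. For this step the sum is 11.1 kcal/mol and the barrier at ωB97M-V/def2-TZVP 11.0 kcal/mol: 0.1 kcal/mol apart, within the allowance; with nothing added the two barriers lie 1.2 kcal/mol apart; this step is one of the 248 steps counted.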